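How high is the barrier for `Clc1ccc([N:8]=[N+:4]=[N-:9])cc1.c1coc([C:2]#[CH:3])n1>>Clc1ccc(-[n:8]2[n:4][n:9][cH:3][c:2]2-c2ncco2)cc1`, and how far does that number depend on the level of theory?

Two bonds have to be made, N8-C2 and N9-C3, and no atom has to lose a neighbour. N8 is the azide nitrogen that carries the chlorophenyl ring, N9 is the terminal nitrogen of the azide, and N4 stands between them. C2 is the alkyne carbon that carries the oxazole ring, and C3 is the alkyne carbon that carries a hydrogen. Closing both bonds joins N8, N4, N9, C3 and C2 into a five-membered ring, with the chlorophenyl ring on N8 and the oxazole ring on C2.

The step drawn here, read from left to right, is a 1,3-dipolar cycloaddition of an azide to an alkyne.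

The saddle point and the minima on both sides were optimised at B3LYP-D3(BJ)/def2-SVP, and every other level here is a single point on those structures. Two questions are open. How high does the saddle point lie above the separated molecules? And what does each other level give for these very structures?

The level is B3LYP-D3(BJ)/def2-SVP in the gas phase, the energies are given in electronic energy and a barrier is counted from the separated molecules, unless something else is named. In the calculation, the step has a barrier of 12.2 kcal/mol in electronic energy above the separated molecules at B3LYP-D3(BJ)/def2-SVP in the gas phase. For the whole reaction, the calculation has a reaction energy of -72.3 kcal/mol in electronic energy between the separate, relaxed molecules of the two sides at B3LYP-D3(BJ)/def2-SVP in the gas phase.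

Let us take the levels one name at a time, and ask the same two things of each. Start with B3LYP-D3(BJ)/6-31G(d). The saddle point now stands at a barrier of 10.6 kcal/mol in electronic energy above the separated molecules at B3LYP-D3(BJ)/6-31G(d)//B3LYP-D3(BJ)/def2-SVP in the gas phase. The two ends of the step are separated by a reaction energy of -74.1 kcal/mol in electronic energy between the separate, relaxed molecules of the two sides at B3LYP-D3(BJ)/6-31G(d)//B3LYP-D3(BJ)/def2-SVP in the gas phase. From B3LYP-D3(BJ)/def2-SVP to B3LYP-D3(BJ)/6-31G(d)//B3LYP-D3(BJ)/def2-SVP the barrier, counted from the separated molecules, falls by 1.6 kcal/mol; both barriers are in electronic energy in the gas phase.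

Now take ωB97X-D/6-311+G(d,p). On the same structures the step has a barrier of 17.6 kcal/mol in electronic energy above the separated molecules at ωB97X-D/6-311+G(d,p)//B3LYP-D3(BJ)/def2-SVP in the gas phase. The two ends are separated by a reaction energy of -73.7 kcal/mol in electronic energy between the separate, relaxed molecules of the two sides at ωB97X-D/6-311+G(d,p)//B3LYP-D3(BJ)/def2-SVP in the gas phase. From B3LYP-D3(BJ)/def2-SVP to ωB97X-D/6-311+G(d,p)//B3LYP-D3(BJ)/def2-SVP the barrier, counted from the separated molecules, rises by 5.4 kcal/mol; both barriers are in electronic energy in the gas phase.

The next name is ωB97X-D/def2-TZVP. Its single point gives a barrier of 20.1 kcal/mol in electronic energy above the separated molecules at ωB97X-D/def2-TZVP//B3LYP-D3(BJ)/def2-SVP in the gas phase. For the whole reaction it gives a reaction energy of -71.4 kcal/mol in electronic energy between the separate, relaxed molecules of the two sides at ωB97X-D/def2-TZVP//B3LYP-D3(BJ)/def2-SVP in the gas phase. From B3LYP-D3(BJ)/def2-SVP to ωB97X-D/def2-TZVP//B3LYP-D3(BJ)/def2-SVP the barrier, counted from the separated molecules, rises by 7.9 kcal/mol; both barriers are in electronic energy in the gas phase.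

One name remains, ωB97M-V/def2-TZVP. What does it give for the saddle point and for the two ends? The saddle point stands at a barrier of 18.2 kcal/mol in electronic energy above the separated molecules at ωB97M-V/def2-TZVP//B3LYP-D3(BJ)/def2-SVP in the gas phase. The ends are separated by a reaction energy of -72.8 kcal/mol in electronic energy between the separate, relaxed molecules of the two sides at ωB97M-V/def2-TZVP//B3LYP-D3(BJ)/def2-SVP in the gas phase. From B3LYP-D3(BJ)/def2-SVP to ωB97M-V/def2-TZVP//B3LYP-D3(BJ)/def2-SVP the barrier, counted from the separated molecules, rises by 6.0 kcal/mol; both barriers are in electronic energy in the gas phase.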